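Let us look at what stands on the board: `[BH3-:4][NH3+:1].C[C:9](C)=[N:6]c1ccncc1>>[BH2:4][NH2:1].C[CH:9](C)[NH:6]c1ccncc1`. On the left, B4 carries H4 and two other hydrogens, and N1 carries H1 and two other hydrogens. B4 and N1 are bonded to each other. In the partner, C9 carries two methyl groups and a double bond to N6. N6 carries a pyridine ring, attached through the carbon opposite the ring nitrogen.

The step drawn here, read from left to right, is a transfer of two hydrogens from an amine borane to an imine.

We can read the changes off the drawing: H1-N1 and B4-H4 break, H1-N6 and H4-C9 form, and C9-N6 drops to a single bond.

The forecaster pictured both hydrogens moving through one cyclic arrangement, with no charged intermediate needed. The forecaster reasoned that the hydride-like hydrogen on boron would go to the electrophilic carbon end, and that the proton-like hydrogen on nitrogen would go to the basic nitrogen end. The forecaster reasoned that the two methyl groups would make C9 a poorer electrophile and raise the barrier somewhat. The forecaster judged that the opposing effects of the pyridine ring on N6 would largely offset. The forecaster expected the new boron-nitrogen multiple bond to repay much of the cost of breaking two bonds to hydrogen. The forecaster reasoned that trading the carbon-nitrogen double bond for two new bonds to hydrogen would be strongly favourable, and it expected the reaction to run clearly downhill.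

How high is the climb? We settle the convention: what follows is electronic energy at ωB97M-V/def2-TZVP on geometries from B3LYP-D3(BJ)/def2-SVP in the gas phase wherever nothing else is named, with each barrier counted from the separated molecules. The calculation gives a 14.5 kcal/mol barrier in electronic energy above the separated molecules at ωB97M-V/def2-TZVP//B3LYP-D3(BJ)/def2-SVP in the gas phase. As to the climb, the blind forecast of 23.0 kcal/mol for the barrier in electronic energy above the separated molecules at ωB97M-V/def2-TZVP//B3LYP-D3(BJ)/def2-SVP in the gas phase came out 8.5 kcal/mol too high.

Now we walk through the kinds of energy for this same saddle point. Next on the board comes a 13.7 kcal/mol barrier in electronic energy with zero-point energy above the separated molecules at ωB97M-V/def2-TZVP//B3LYP-D3(BJ)/def2-SVP in the gas phase. Enthalpy brings a 12.4 kcal/mol barrier in enthalpy above the separated molecules at ωB97M-V/def2-TZVP//B3LYP-D3(BJ)/def2-SVP in the gas phase. We then reach a 27.1 kcal/mol barrier in free energy (harmonic, 1 atm) above the separated molecules at ωB97M-V/def2-TZVP//B3LYP-D3(BJ)/def2-SVP in the gas phase. Treating the low modes gives a 26.6 kcal/mol barrier in free energy (low modes after Grimme, 1 atm) above the separated molecules at ωB97M-V/def2-TZVP//B3LYP-D3(BJ)/def2-SVP in the gas phase.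

The standard state of a free energy for dissolved molecules is the fixed reference concentration to which each species is referred. Changing it, we write a 25.2 kcal/mol barrier in free energy (harmonic, 1 M) above the separated molecules at ωB97M-V/def2-TZVP//B3LYP-D3(BJ)/def2-SVP in the gas phase. The low modes then give a 24.7 kcal/mol barrier in free energy (low modes after Grimme, 1 M) above the separated molecules at ωB97M-V/def2-TZVP//B3LYP-D3(BJ)/def2-SVP in the gas phase.

Now we keep the geometries and change the method: the barrier in electronic energy above the separated molecules in the gas phase, always with the saddle point and the minima on both sides as optimised at B3LYP-D3(BJ)/def2-SVP, comes to 6.1 kcal/mol at B3LYP-D3(BJ)/def2-SVP, 9.1 kcal/mol at B3LYP-D3(BJ)/6-31G(d), 8.0 kcal/mol at PBE0-D3(BJ)/def2-TZVP, 11.9 kcal/mol at ωB97X-D/6-311+G(d,p) and 14.5 kcal/mol at ωB97M-V/def2-TZVP. Starting from the geometries' own method, going from B3LYP-D3(BJ)/def2-SVP to B3LYP-D3(BJ)/6-31G(d)//B3LYP-D3(BJ)/def2-SVP, in electronic energy in the gas phase, raises the barrier, counted from the separated molecules, by 3.0 kcal/mol. Likewise, going from B3LYP-D3(BJ)/def2-SVP to PBE0-D3(BJ)/def2-TZVP//B3LYP-D3(BJ)/def2-SVP, in electronic energy in the gas phase, raises the barrier, counted from the separated molecules, by 1.9 kcal/mol. Going from B3LYP-D3(BJ)/def2-SVP to ωB97X-D/6-311+G(d,p)//B3LYP-D3(BJ)/def2-SVP, in electronic energy in the gas phase, raises the barrier, counted from the separated molecules, by 5.8 kcal/mol.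

The surrounding medium comes last. Going from the gas phase to a conductor-like polarizable continuum model of acetonitrile at B3LYP-D3(BJ)/def2-SVP, in electronic energy, raises the barrier, counted from the separated molecules, by 9.5 kcal/mol, and going from the gas phase to the SMD (solvation model based on density) continuum model of acetonitrile at B3LYP-D3(BJ)/def2-SVP, in electronic energy, raises the barrier, counted from the separated molecules, by 10.2 kcal/mol. Going from the gas phase to a conductor-like polarizable continuum model of toluene at B3LYP-D3(BJ)/def2-SVP, in electronic energy, raises the barrier, counted from the separated molecules, by 5.3 kcal/mol, and going from the gas phase to the SMD (solvation model based on density) continuum model of toluene at B3LYP-D3(BJ)/def2-SVP, in electronic energy, raises the barrier, counted from the separated molecules, by 5.4 kcal/mol.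

Where does the step lead? The path closes with a reaction energy of -24.5 kcal/mol in electronic energy between the minima at the two ends of the path at ωB97M-V/def2-TZVP//B3LYP-D3(BJ)/def2-SVP in the gas phase. We also write a reaction energy of -23.3 kcal/mol in electronic energy between the minima at the two ends of the path at B3LYP-D3(BJ)/def2-SVP in the gas phase. The calculation adds a reaction energy of -29.9 kcal/mol in electronic energy between the separate, relaxed molecules of the two sides at ωB97M-V/def2-TZVP//B3LYP-D3(BJ)/def2-SVP in the gas phase. The blind forecast of -22.0 kcal/mol for the reaction energy in electronic energy between the separate, relaxed molecules of the two sides at ωB97M-V/def2-TZVP//B3LYP-D3(BJ)/def2-SVP in the gas phase came out 7.9 kcal/mol too high.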